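Start with what you can read off the drawing, the groups on and next to the reacting atoms: `[CH2:5]=[CH2:4].CC(C)=[CH:8][NH2:2]>>[CH3:4][CH3:5].CC(C)=[C:8]=[NH:2]`. In this step two carbon-hydrogen bonds form, a carbon-hydrogen bond breaks, a hydrogen-nitrogen bond breaks, a carbon-nitrogen single bond becomes a double bond and a carbon-carbon double bond becomes a single bond; the steps of its class, steps that start from two molecules, taken from a public data set and computed anew, all share this pattern of bonds between the same elements. For the class it counts which bonds change and which of them share an atom, nothing else in the molecules; no member has more than 10 non-hydrogen atoms.

What are the two molecules? On the left stands ethene: C4 and C5 are two methylene ends joined by a double bond, and neither bears a group beyond its two hydrogens. Beside it you have an amine on an alkene carbon. C8 bears H8 and the amino group of N2, and its double bond runs to a carbon that carries two methyl groups. N2 bears H2 and one further hydrogen. Where do you find the reacting hydrogens? H8 sits on carbon and H2 on nitrogen, and C8 and N2 are bonded neighbours. Which bonds change? C8-H8 breaks and C4-H8 forms. N2-H2 breaks and C5-H2 forms. C4-C5 drops to a single bond, and N2-C8 rises to a double bond. At the saddle point C4, C5, H2, N2, C8 and H8 form a ring of six atoms. What is new in the products? You now have ethane, with a new hydrogen on each carbon, and beside it a molecule in which C8 bears no hydrogen and stands between two double bonds, one to N2, which now bears one hydrogen, and one to the carbon with the methyl groups.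

The two barriers are taken from the separated molecules; one level serves throughout, B3LYP-D3(BJ)/def2-SVP, for geometries and harmonic frequencies too; free energies are for ideal gases at 1 atm each, 298.15 K; in this class two molecules meet at the saddle point. The Gibbs free energy of activation is the electronic barrier plus the changes in zero-point energy and thermal enthalpy, plus the entropy term, which is minus the temperature times the change in entropy. This step's barrier: 42.0 kcal/mol in electronic energy, 49.7 kcal/mol in free energy; the correction is +7.7 kcal/mol. +12.0 kcal/mol is the entropy term by itself: where two molecules moved and turned freely, one unit does so at the saddle point, and the rest has become vibration. Over 51 counted steps of the class: a median correction of +8.4 kcal/mol, +7.5 kcal/mol to +9.2 kcal/mol for four in five; this step's correction lies inside that range. To estimate a further step of this class, add 8.4 kcal/mol to its electronic barrier and expect to be within 0.9 kcal/mol, as for at least four in five counted steps. Tried on this step: 42.0 kcal/mol and 8.4 kcal/mol add up to 50.4 kcal/mol; the calculation gives 49.7 kcal/mol: 0.7 kcal/mol off, inside the margin. This step's electronic barrier is better taken from ωB97M-V/def2-TZVP, which on the same geometries gives 51.6 kcal/mol.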